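In `C/[N+:8]([O-:1])=[CH:4]/c1cccc(C#N)c1.FC(F)C[C:3]#[CH:7]>>C[N:8]1[O:1][C:3](CC(F)F)=[CH:7][C@@H:4]1c1cccc(C#N)c1`, C4 of the left-hand molecule bears one hydrogen and a benzene ring with a cyano group in the meta position, while N8 bears a methyl group and O1. In the right-hand molecule, C7 is the terminal alkyne carbon with its hydrogen, and C3 bears a methylene group that leads on to a difluoromethyl end. As drawn, from left to right, this step is a 1,3-dipolar cycloaddition of a nitrone to an alkyne.

Which bonds must change? C4-C7 forms, O1-C3 forms, C3-C7 drops to a double bond, and C4-N8 drops to a single bond. The product is a five-membered ring of O1, N8, C4, C7 and C3.

How high should the climb be? The forecaster reasoned that the alkyne was only weakly activated. It thought the difluoromethyl end would pull only gently through the chain. It thought the cyano group would make the nitrone a little poorer in electrons. It reasoned that the partners were moderately matched, and it expected a barrier typical of nitrones with unactivated alkynes.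

How far down should the step go? The forecaster expected a clearly exothermic step. It reasoned that two pi bonds would be traded for two new bonds, and it thought the second pi bond of the alkyne was a weak one. It expected the lost delocalization of the nitrone and the closing of the ring to temper the gain.

What does the calculation say? Unless the sentence names something else, read every energy as electronic energy at ωB97M-V/def2-TZVP on geometries from B3LYP-D3(BJ)/def2-SVP in the gas phase and every barrier as measured from the separated molecules. The saddle point lies at a barrier of 12.7 kcal/mol in electronic energy above the separated molecules at ωB97M-V/def2-TZVP//B3LYP-D3(BJ)/def2-SVP in the gas phase. For the barrier, the blind forecast of 18.0 kcal/mol for the barrier in electronic energy above the separated molecules at ωB97M-V/def2-TZVP//B3LYP-D3(BJ)/def2-SVP in the gas phase turned out 5.3 kcal/mol too high.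

What does the same saddle point cost in other kinds of energy? Zero-point energy is the vibrational energy that molecules keep even at the bottom of their wells. With it the count comes to a barrier of 13.6 kcal/mol in electronic energy with zero-point energy above the separated molecules at ωB97M-V/def2-TZVP//B3LYP-D3(BJ)/def2-SVP in the gas phase. Enthalpy gives a barrier of 13.2 kcal/mol in enthalpy above the separated molecules at ωB97M-V/def2-TZVP//B3LYP-D3(BJ)/def2-SVP in the gas phase. Free energy comes in with a barrier of 26.5 kcal/mol in free energy (harmonic, 1 atm) above the separated molecules at ωB97M-V/def2-TZVP//B3LYP-D3(BJ)/def2-SVP in the gas phase. The treatment of low modes brings a barrier of 27.7 kcal/mol in free energy (low modes after Grimme, 1 atm) above the separated molecules at ωB97M-V/def2-TZVP//B3LYP-D3(BJ)/def2-SVP in the gas phase. The other standard state shows a barrier of 24.6 kcal/mol in free energy (harmonic, 1 M) above the separated molecules at ωB97M-V/def2-TZVP//B3LYP-D3(BJ)/def2-SVP in the gas phase. With that state and the low-mode treatment, the count is a barrier of 25.8 kcal/mol in free energy (low modes after Grimme, 1 M) above the separated molecules at ωB97M-V/def2-TZVP//B3LYP-D3(BJ)/def2-SVP in the gas phase.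

From where is the climb counted? The two partners can also meet in a complex, and that gives a second zero. From this complex the calculation finds a barrier of 19.9 kcal/mol in electronic energy above the complex of the two partners at ωB97M-V/def2-TZVP//B3LYP-D3(BJ)/def2-SVP in the gas phase. Free energy counted from there shows a barrier of 22.3 kcal/mol in free energy (harmonic, 1 M) above the complex of the two partners at ωB97M-V/def2-TZVP//B3LYP-D3(BJ)/def2-SVP in the gas phase.

How far apart do the two zeros lie? Counted from the complex of the two partners the barrier in electronic energy at B3LYP-D3(BJ)/def2-SVP in the gas phase is 10.5 kcal/mol higher than counted from the separated molecules. The depth of the complex is no sharp number here: in a double-zeta basis close partners borrow each other's basis functions, and that lowers both the complex and the transition state by a few kcal/mol against the separated molecules.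

Where does the step lead? The step has a reaction energy of -42.2 kcal/mol in electronic energy between the minima at the two ends of the path at ωB97M-V/def2-TZVP//B3LYP-D3(BJ)/def2-SVP in the gas phase. It also has a reaction energy of -35.6 kcal/mol in electronic energy between the minima at the two ends of the path at B3LYP-D3(BJ)/def2-SVP in the gas phase. The two sides show a reaction energy of -48.8 kcal/mol in electronic energy between the separate, relaxed molecules of the two sides at ωB97M-V/def2-TZVP//B3LYP-D3(BJ)/def2-SVP in the gas phase. The blind forecast of -42.0 kcal/mol for the reaction energy in electronic energy between the separate, relaxed molecules of the two sides at ωB97M-V/def2-TZVP//B3LYP-D3(BJ)/def2-SVP in the gas phase turned out 6.8 kcal/mol too high.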